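From `CC/[CH:1]=[N+:2](/C)[O-:4].NC(=O)[CH:8]=[CH2:9]>>CC[C@H:1]1[N:2](C)[O:4][C@H:8](C(N)=O)[CH2:9]1`: C1-C9 and O4-C8 have to be made, and the double bonds C1-N2 and C9-C8 each drop to a single bond. As drawn, from left to right, this step is a 1,3-dipolar cycloaddition of a nitrone to an alkene.

The dipole partner is the nitrone. C1 carries one hydrogen and an ethyl group and is double-bonded to N2. N2 carries a methyl group and the formal positive charge, and its third neighbour is O4, singly bonded and carrying the formal negative charge. The ends of that three-atom chain, C1 and O4, are the atoms that take up new bonds. The other molecule is the alkene, a primary amide: C8 carries one hydrogen and the carbamoyl group, and C9 is a bare methylene end. C9 goes to C1, and C8 goes to O4. New in the product is a ring of five atoms, closed by those two bonds, with no formal charge left on N2 or O4; C1 and C8 are now stereocentres as drawn, C1 with its ethyl group and C8 with its carbamoyl group.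

B3LYP-D3(BJ)/def2-SVP, gas phase, for energies, geometries and harmonic frequencies alike; in this class two molecules meet at the saddle point, and both barriers count from the separated molecules. The energy that vibrations keep at absolute zero, the zero-point energy, differs between starting point and saddle point: that difference is added to the electronic barrier. For this step the calculation gives 2.1 kcal/mol in electronic energy and 3.9 kcal/mol with zero-point energy: its correction is +1.8 kcal/mol. Among 319 steps of this class the correction runs from +1.2 kcal/mol to +1.9 kcal/mol in four cases of five, with +1.6 kcal/mol as its median; the step told here lies inside that range. To estimate a further step of this class, add 1.6 kcal/mol to its electronic barrier and expect to be within 0.4 kcal/mol, as for at least four in five counted steps. Checked on this step itself: 3.7 kcal/mol from the rule, 3.9 kcal/mol from the calculation, a distance of 0.2 kcal/mol, inside the margin.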